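Bonds to track in `CO/C(C)=C(\[NH+:5](C)C)[O-:4].[OH2:7]>>CO/C(C)=C(\[N:5](C)C)[OH:4].[OH2:7]`: H5-O7 and O4-H7 form, H5-N5 and O7-H7 break. As drawn, from left to right, this step is a proton transfer step of an addition of a nitrogen nucleophile to a heterocumulene (the proton moves in the zwitterion over one relay molecule).

Reading the left side: N5 bears two methyl groups, H5 and a carbon of the double bond, and it has a formal plus charge. O4 sits on that same carbon with a formal minus charge. The other carbon of the double bond bears a methoxy group and a methyl group. N5 and O4 are not bonded to each other, and a water molecule stands between the two ends of the proton's journey: O7 takes H5 and hands H7 over to O4. On the right both formal charges are gone, and the relay molecule is water again, with a different hydrogen on it.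

How high is the saddle point between these ends? And when somebody says "the barrier" of this step, which kind of energy is meant, and counted from where? First the convention. What follows is electronic energy at ωB97M-V/def2-TZVP on geometries from B3LYP-D3(BJ)/ma-def2-SVP (with p functions on hydrogen) in a conductor-like polarizable continuum model of water, with each barrier counted from the separated molecules, wherever nothing else is named; the geometries were optimised in that medium too.

On that convention the step has a barrier of 4.2 kcal/mol in electronic energy above the separated molecules at ωB97M-V/def2-TZVP//B3LYP-D3(BJ)/ma-def2-SVP (with p functions on hydrogen) in a conductor-like polarizable continuum model of water. Now the same saddle point goes through the kinds of energy, one term at a time, with the separated molecules kept as the zero. Zero-point energy is the next term, and with it the step has a barrier of 3.7 kcal/mol in electronic energy with zero-point energy above the separated molecules at ωB97M-V/def2-TZVP//B3LYP-D3(BJ)/ma-def2-SVP (with p functions on hydrogen) in a conductor-like polarizable continuum model of water. Enthalpy comes after that, as a barrier of 2.3 kcal/mol in enthalpy above the separated molecules at ωB97M-V/def2-TZVP//B3LYP-D3(BJ)/ma-def2-SVP (with p functions on hydrogen) in a conductor-like polarizable continuum model of water. Free energy is the next stop, where the step has a barrier of 13.7 kcal/mol in free energy (harmonic, 1 atm) above the separated molecules at ωB97M-V/def2-TZVP//B3LYP-D3(BJ)/ma-def2-SVP (with p functions on hydrogen) in a conductor-like polarizable continuum model of water. The low modes can be handled apart from the harmonic treatment, and that version gives a barrier of 13.8 kcal/mol in free energy (low modes after Grimme, 1 atm) above the separated molecules at ωB97M-V/def2-TZVP//B3LYP-D3(BJ)/ma-def2-SVP (with p functions on hydrogen) in a conductor-like polarizable continuum model of water.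

A standard state is the reference concentration or pressure at which every species is taken to be present when its free energy is quoted. Both free energies so far use the pressure reference. Switching to the concentration reference gives a barrier of 11.8 kcal/mol in free energy (harmonic, 1 M) above the separated molecules at ωB97M-V/def2-TZVP//B3LYP-D3(BJ)/ma-def2-SVP (with p functions on hydrogen) in a conductor-like polarizable continuum model of water. Its low-mode partner is a barrier of 11.9 kcal/mol in free energy (low modes after Grimme, 1 M) above the separated molecules at ωB97M-V/def2-TZVP//B3LYP-D3(BJ)/ma-def2-SVP (with p functions on hydrogen) in a conductor-like polarizable continuum model of water.

The other zero is the complex that the two partners form, `CO/C(C)=C(/[O-])[NH+](C)C` with `O`. From there the step has a barrier of 7.8 kcal/mol in electronic energy above the complex of the two partners at ωB97M-V/def2-TZVP//B3LYP-D3(BJ)/ma-def2-SVP (with p functions on hydrogen) in a conductor-like polarizable continuum model of water. The free-energy counterpart is a barrier of 5.8 kcal/mol in free energy (low modes after Grimme, 1 M) above the complex of the two partners at ωB97M-V/def2-TZVP//B3LYP-D3(BJ)/ma-def2-SVP (with p functions on hydrogen) in a conductor-like polarizable continuum model of water. How far apart do the two zeros lie? Counted from the complex of the two partners the barrier in electronic energy at B3LYP-D3(BJ)/ma-def2-SVP (with p functions on hydrogen) in a conductor-like polarizable continuum model of water is 4.0 kcal/mol higher than counted from the separated molecules. One caution: in a basis of this size each partner borrows the other's basis functions once the two are close, which lowers the complex and the transition state by a few kcal/mol against the separated molecules (basis-set superposition).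

Where does the step lead? The calculation finds a reaction energy of -2.4 kcal/mol in electronic energy between the minima at the two ends of the path at B3LYP-D3(BJ)/ma-def2-SVP (with p functions on hydrogen) in a conductor-like polarizable continuum model of water. The step has a reaction energy of -4.0 kcal/mol in electronic energy between the minima at the two ends of the path at ωB97M-V/def2-TZVP//B3LYP-D3(BJ)/ma-def2-SVP (with p functions on hydrogen) in a conductor-like polarizable continuum model of water.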